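Let us begin with what the forecaster could see, and what not. It had the two drawn structures, the list of bonds that change, and the question. It had no number from any calculation. So we put the same thing on the board: the reactant `[H]/N=[C:1]1\[N-:4][N:2](C)[N@H+:7]1C` and the product `[H]/N=[C:1](\[N:4]=[N:2]\C)[NH:7]C`.

We read the drawing together. The reactant is a ring of four atoms, made of C1, N4, N2 and N7. N4 carries a formal negative charge and N7 a formal positive one, along with a hydrogen and a methyl group. N2 carries the other methyl group, and C1 bears an imine outside the ring. In the product the ring is gone. N7-N2 breaks. N4-N2 rises to a double bond, N7 stays on C1 as a neutral amino nitrogen, and no formal charge is left anywhere in the chain.

Now the reasoning from these structures alone. The forecaster reasoned that a small charged ring opening to a neutral conjugated chain should release much energy. It thought that the two neighbouring nitrogens would repel each other through their lone pairs (a mistake for N7 and N2, since N7 has no lone pair), and that the cationic one would be ready to let go of its bond. It reasoned that the anionic N4 could push electron density toward the breaking region from the start. The forecaster concluded that the barrier should lie at the low end for ring openings. It argued that the ring would need only a short stretch of the breaking bond before tipping over, so the transition state should come early.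

We turn to the geometry, and the bond to ask about is the one that breaks. The optimised structures have N7-N2 measuring 1.48 Å at the reactant end of the path and N7-N2 measuring 1.81 Å at the transition state. On that length, the forecast of 1.85 Å for N7-N2 is 0.04 Å longer than the calculated value and counts as a hit. The saddle point itself carries a single imaginary frequency of 462i cm-1, and the path has a single stage.

How far has the bonding come at that point? A word on terms: by bond order is meant the Wiberg bond order in the IAO basis, by charge the IAO charge, at B3LYP-D3(BJ)/def2-SVP. Around the ring we find a bond order of 0.64 for N7-N2 at the transition state and a bond order of 1.20 for N4-N2. The two bonds at C1 come with a bond order of 0.85 for N7-C1 and a bond order of 1.33 for C1-N4. Counted as progress, N7-N2 has made 33% of its change in bond order. As for the position of the saddle point along the path, the blind forecast that the transition state would be early holds: the transition state is early.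

What remains is the energy, and we fix our convention once: barriers are counted from the minimum at the reactant end of the path; unless something else is named they are given in electronic energy, in the gas phase, at ωB97M-V/def2-TZVP//B3LYP-D3(BJ)/def2-SVP. For the whole step the calculation gives a -55.7 kcal/mol reaction energy in electronic energy between the minima at the two ends of the path at ωB97M-V/def2-TZVP//B3LYP-D3(BJ)/def2-SVP in the gas phase. The climb out of the ring comes out as a 13.7 kcal/mol barrier in electronic energy above the minimum at the reactant end of the path at ωB97M-V/def2-TZVP//B3LYP-D3(BJ)/def2-SVP in the gas phase. The blind forecast of 7.0 kcal/mol for the barrier in electronic energy above the minimum at the reactant end of the path at ωB97M-V/def2-TZVP//B3LYP-D3(BJ)/def2-SVP in the gas phase lies 6.7 kcal/mol under the calculated value.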